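Two groups sit on the reacting ends of the nitrile imine in `C[N-:4][N+:8]#[C:5]C(F)(F)F.c1coc([CH:6]=[O:3])n1>>C[N:4]1[N:8]=[C:5](C(F)(F)F)[O:3][C@@H:6]1c1ncco1`: a methyl group on N4 and a trifluoromethyl group on C5. As drawn, from left to right, this step is a 1,3-dipolar cycloaddition of a nitrile imine to a carbonyl group. In the nitrile imine, N8 stands between N4 and C5. N4 carries a formal negative charge, N8 carries a formal positive charge, and C5-N8 is drawn as a triple bond. The other molecule is an aldehyde of the oxazole ring. Its carbonyl carbon, C6, bears one hydrogen, is double-bonded to O3, and is joined directly to the ring carbon that stands between the oxygen and the nitrogen of the five-membered oxazole ring. Two bonds form: C5-O3 joins the carbon end of the nitrile imine to the carbonyl oxygen, and N4-C6 joins its methyl-bearing nitrogen to the carbonyl carbon. O3-C6 drops to a single bond, and C5-N8 is drawn as a double bond in the product. The product drawing has no formal charge on N4 or N8. The new ring of the product holds five atoms: N4, N8, C5, O3 and C6. In that ring, C6 is a stereocentre with four different substituents, namely hydrogen, O3, N4 and the oxazole ring, and the product is drawn as a single configuration at that atom. Every structure stays as optimised in the gas phase; a solvent model changes the energy alone; the zero of every barrier is the separated molecules; every barrier here is an electronic energy at B3LYP-D3(BJ)/def2-SVP. For this step the calculation gives a barrier of 2.0 kcal/mol in the gas phase and of 3.6 kcal/mol in a conductor-like polarizable continuum model of toluene, and the shift is +1.6 kcal/mol. Taking the 54 counted steps of the class together, the shifts centre on a median of +1.6 kcal/mol, with eight of ten inside +1.0 kcal/mol to +2.1 kcal/mol; this step is one of the counted; it lies within that span. Where a further step of this class comes in, the class's rule gives that step's barrier in the conductor-like model of toluene as the one in the gas phase plus 1.6 kcal/mol; the margin that goes with the estimate is 0.6 kcal/mol, the span's greatest distance from the median; the margin is on the shift alone, not on how true the continuum model is. For the step at hand, 2.0 kcal/mol plus 1.6 kcal/mol gives 3.6 kcal/mol, the very value computed in the conductor-like model of toluene, to the tenth; without the 1.6 kcal/mol of the rule the gap is 1.6 kcal/mol.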